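Which bonds have to change in `COC(=O)O[C:2]1=[CH:1][O:3][C:5]1(C)C>>COC(=O)O[C:2]([CH:1]=[O:3])=[C:5](C)C`? Reading the two structures atom by atom, O3-C5 breaks, and it is the one bond drawn as lost. O3-C1 rises to a double bond, C2-C5 rises to a double bond, and C1-C2 drops to a single bond. The remaining atoms stay linked in a chain, C5 to C2 to C1 to O3, and what is drawn as a ring in `COC(=O)O[C:2]1=[CH:1][O:3][C:5]1(C)C` stands as an open chain in `COC(=O)O[C:2]([CH:1]=[O:3])=[C:5](C)C`. C2 keeps its oxygen substituent, the one that carries the methyl carbonate group. C5 keeps its two methyl groups. C1 keeps its hydrogen and ends as a carbonyl carbon.

The step drawn here, read from left to right, is a four-electron ring opening of a 2H-oxete.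

A sceptic asks what that drawing leaves open. How high is the saddle point between the two ends? From which starting point is that height counted, and what does another starting point give? How far does the figure depend on the level of theory, and how far on the medium? Where does the step end, in energy? A word such as barrier stays empty until these are pinned down.

To pin it down, the level here is ωB97M-V/def2-TZVP//B3LYP-D3(BJ)/def2-SVP in the gas phase and the kind of energy electronic energy, save where another is named; a barrier is measured from the reactant at its lowest located minimum. The saddle point stands at a barrier of 27.0 kcal/mol at ωB97M-V/def2-TZVP//B3LYP-D3(BJ)/def2-SVP in the gas phase, in electronic energy, above the reactant at its lowest located minimum.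

Does the figure depend on its starting point? The minimum at the reactant end of the path is a starting point of its own. Here the saddle point comes to a barrier of 27.0 kcal/mol at ωB97M-V/def2-TZVP//B3LYP-D3(BJ)/def2-SVP in the gas phase, in electronic energy, above the minimum at the reactant end of the path.

What part of the figure belongs to the method used for the energy? One set of structures, the saddle point and the minima on both sides as optimised at B3LYP-D3(BJ)/def2-SVP, gives a barrier in electronic energy above the reactant at its lowest located minimum in the gas phase of 23.9 kcal/mol at B3LYP-D3(BJ)/def2-SVP, 23.8 kcal/mol at B3LYP/6-31G(d), 29.5 kcal/mol at M06-2X/6-311+G(d,p) and 27.0 kcal/mol at ωB97M-V/def2-TZVP. Each shift can then be read against the level that built the structures. From B3LYP-D3(BJ)/def2-SVP to B3LYP/6-31G(d)//B3LYP-D3(BJ)/def2-SVP the barrier, counted from the reactant at its lowest located minimum, moves by 0.1 kcal/mol, which counts as about the same; both barriers are in electronic energy in the gas phase. From B3LYP-D3(BJ)/def2-SVP to M06-2X/6-311+G(d,p)//B3LYP-D3(BJ)/def2-SVP the barrier, counted from the reactant at its lowest located minimum, rises by 5.6 kcal/mol; both barriers are in electronic energy in the gas phase.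

What remains is the medium, and the question is how far a continuum around the molecule moves the count. At B3LYP-D3(BJ)/def2-SVP, in electronic energy, a conductor-like polarizable continuum model of acetonitrile in place of the gas phase lowers the barrier, counted from the reactant at its lowest located minimum, by 2.1 kcal/mol, and at B3LYP-D3(BJ)/def2-SVP, in electronic energy, the SMD (solvation model based on density) continuum model of acetonitrile in place of the gas phase lowers the barrier, counted from the reactant at its lowest located minimum, by 2.1 kcal/mol. At B3LYP-D3(BJ)/def2-SVP, in electronic energy, a conductor-like polarizable continuum model of toluene in place of the gas phase lowers the barrier, counted from the reactant at its lowest located minimum, by 1.2 kcal/mol, and at B3LYP-D3(BJ)/def2-SVP, in electronic energy, the SMD (solvation model based on density) continuum model of toluene in place of the gas phase lowers the barrier, counted from the reactant at its lowest located minimum, by 1.2 kcal/mol.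

Where does the step lead?

The path has a -27.9 kcal/mol reaction energy at B3LYP-D3(BJ)/def2-SVP in the gas phase, in electronic energy, between the minima at the two ends of the path. The step has a -24.2 kcal/mol reaction energy at ωB97M-V/def2-TZVP//B3LYP-D3(BJ)/def2-SVP in the gas phase, in electronic energy, between the minima at the two ends of the path.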